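`O=[C:9]1[CH2:3][C:5](Cl)=[CH:8][C@H:7](c2ccccc2)[O:6]1`

Two bonds have to break, C3-C9 and C7-O6, and the drawing marks none that forms: `O=[C:9]1[CH2:3][C:5](Cl)=[CH:8][C@H:7](c2ccccc2)[O:6]1>>O=[C:9]=[O:6].Cl[C:5](=[CH2:3])/[CH:8]=[CH:7]/c1ccccc1`.

As drawn, from left to right, this step is a retro-hetero-Diels-Alder loss of carbon dioxide from a 3,6-dihydro-2-pyranone to a diene.

What is the reactant? It is a six-membered ring ester, drawn with O6, C9, C3, C5, C8 and C7 in sequence. C9 is the carbonyl carbon, bonded to O6 and to the methylene carbon C3. C5 carries the chlorine and a double bond to C8, which bears one hydrogen. C7 is a stereocentre, with a hydrogen and the phenyl group beside its bonds to C8 and O6.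

What leaves the ring? C9 leaves with its carbonyl oxygen and with O6, as carbon dioxide, and O6-C9 rises to a double bond.

What remains? The four carbons C3, C5, C8 and C7 form an open chain. C3-C5 rises to a double bond, with C3 as a methylene end. C5-C8 drops to a single bond. C8-C7 rises to a double bond, drawn trans, and C7 is no longer a stereocentre.

Every structure stays as optimised in the gas phase; a solvent model changes the energy alone; the level is B3LYP-D3(BJ)/def2-SVP throughout, and the kind of energy is electronic; as its zero a barrier has the reactant at its lowest located minimum.

This step's barrier is 29.7 kcal/mol in the gas phase and 25.2 kcal/mol in a conductor-like polarizable continuum model of acetonitrile, and the shift is -4.5 kcal/mol.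

With 493 steps of this class counted, eight of ten shifts lie from -4.2 kcal/mol to -0.8 kcal/mol, around a median of -2.4 kcal/mol; this step is one of the counted; it lies below that span.

As for a further step of this class, the barrier in the gas phase less 2.4 kcal/mol serves as the estimate of the one in the conductor-like model of acetonitrile; the margin on that is 1.8 kcal/mol (so far does the span reach from its median); the margin is as wide as the shift scatters in the class and says nothing of a model's accuracy; at 1.8 kcal/mol the margin is over half of the median's 2.4 kcal/mol: the rule says which way the barrier shifts rather than how far.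

Taking this step as the case, 29.7 kcal/mol less 2.4 kcal/mol is 27.3 kcal/mol; the barrier computed in the conductor-like model of acetonitrile is 25.2 kcal/mol, so that 2.1 kcal/mol lies between the two, outside the margin; with nothing taken off the gap would be 4.5 kcal/mol. This step's gas-phase barrier is better taken from ωB97M-V/def2-TZVP, which on the same geometries gives 37.0 kcal/mol.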